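Note to self, start with what sits on the reacting atoms in `C=[CH:1][C:6](=O)/[CH:7]=[C:2](\C)O>>C=[CH:1][C:2](C)(O)[CH:7]=[C:6]=O`: C6 is a carbonyl carbon holding the vinyl group through C1, C7 is a plain alkene carbon with one hydrogen, and C2, at the other end of that double bond, carries a methyl and a hydroxyl.

The class of this step gathers steps that start from one molecule, drawn from two public data sets and recomputed at one level, in each of which, as here, a carbon-carbon bond forms, a carbon-carbon bond breaks, a carbon-carbon single bond becomes a double bond and a carbon-carbon double bond becomes a single bond.

For the class it counts which bonds change and which of them share an atom, nothing else in the molecule; no member has more than 10 non-hydrogen atoms.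

The reactant is one open chain of six carbons: a ketone flanked by the vinyl group on one side and by an enol on the other, the enol being C7 and C2 with its hydroxyl. Four bonds change, all among C1, C2, C6 and C7. C1-C2 forms and C1-C6 breaks, so C1 is the atom shared by the bond that forms and the bond that breaks. C6-C7 rises to a double bond and C2-C7 drops to a single bond, so C7 is the atom shared by the two bonds that change order. At the saddle point the reacting atoms C1, C2, C7 and C6 form a ring of four atoms. The product is a tertiary alcohol and a ketene in one molecule: C2 now bears the vinyl group, the methyl, the hydroxyl and C7, and C6 is the central ketene carbon, double-bonded to C7 and to oxygen.

B3LYP-D3(BJ)/def2-SVP for energies, geometries and harmonic frequencies alike, an ideal gas at 298.15 K and 1 atm; in this class one molecule passes through the saddle point, and barriers count from the minimum at the reactant end of the path.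

A free energy of activation holds more than the electronic barrier: the changes in zero-point energy and thermal enthalpy, and the entropy change times minus the temperature.

This step's barrier is 62.2 kcal/mol in electronic energy and 60.8 kcal/mol in free energy: a correction of -1.4 kcal/mol.

The class is counted over 812 steps: their median correction is -2.1 kcal/mol, and four in five of them fall between -3.8 kcal/mol and -0.1 kcal/mol; the step told here lies inside that range.

With 2.1 kcal/mol taken off, the electronic barrier met the barrier in free energy within 2.0 kcal/mol in at least four of five counted steps; the same serves for a further step of the class.

62.2 kcal/mol less 2.1 kcal/mol leaves 60.1 kcal/mol; computed: 60.8 kcal/mol; the gap, 0.7 kcal/mol, lies inside the margin.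

How often such an estimate holds was counted on some computed cases of the class; for further cases it may hold less often.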